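`[CH2:5]=[N+:3]=[N-:2].COC(=O)C1=CC(=O)[CH:1]=[CH:4]C1=O`

The bonds to make are C5-C1 and N2-C4, and the reaction that asks for them is `[CH2:5]=[N+:3]=[N-:2].COC(=O)C1=CC(=O)[CH:1]=[CH:4]C1=O>>COC(=O)C1=CC(=O)[C@H:1]2[CH2:5][N:3]=[N:2][C@H:4]2C1=O`. Nothing breaks outright as drawn: C5-N3 drops to a single bond, C1-C4 drops to a single bond, and N3-N2 is drawn double on both sides. Start with the left-hand molecule, diazomethane, a three-atom chain with C5 as its methylene end, N3 in the middle with a formal plus charge and N2 at the other end with a formal minus charge. Its partner is a six-membered ring with two ketone groups set opposite each other and a methyl ester on one ring carbon. That ring holds two carbon-carbon double bonds. One of them carries the ester group at one end. The other is C1-C4, with a hydrogen on each of its carbons, and the drawing takes that one. The drawing also fixes which end goes where. C4 is joined to the ketone carbon that is bonded to the ester-bearing ring carbon, and N2 ends up on C4. C1 is joined to the other ketone carbon, and C5 ends up on C1. Both new bonds belong to the same step. At the saddle point the reacting atoms C5, N3, N2, C4 and C1 form a ring of five atoms. The drawn product has a new five-membered ring fused to the six-membered ring through C1 and C4. Reading around it gives C1, C5, N3, N2 and C4, with a methylene at C5 and a nitrogen-nitrogen double bond in the ring. Neither nitrogen carries a formal charge in the product, and C1 and C4 are now stereocentres with a hydrogen each. The ester group, both ketone groups and the remaining ring double bond are untouched as drawn. How high is the barrier to this ring closure?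

Each number in a solvent rests on single points at the gas-phase geometries, in electronic energy at B3LYP-D3(BJ)/def2-SVP, and is set against the gas phase; the barrier is counted from the complex of the two partners; up to 0.5 kcal/mol counts as about the same. For this cycloaddition the calculation finds a barrier of 14.4 kcal/mol in the gas phase. In acetonitrile the conductor-like model lowers the barrier by 3.8 kcal/mol and SMD lowers it by 3.7 kcal/mol. In toluene the conductor-like model lowers the barrier by 2.0 kcal/mol and SMD lowers it by 1.7 kcal/mol. In the conductor-like model the barrier comes out 1.8 kcal/mol lower in acetonitrile than in toluene. By charge is meant the IAO charge. The labelled atoms are C5, N3 and N2 of the diazomethane chain and C1 and C4 of the ring; at them C5-C1 and N2-C4 form, and C5-N3 and C1-C4 drop to single bonds. The labelled atoms bear 0.24 e less charge, whatever its sign, at the transition state than at the reactant end of the path. Of every 100 steps computed alike whose labelled atoms bear over 0.10 e less charge, signs aside, at the transition state, acetonitrile in the conductor-like model lowers the barrier in 31, leaves it about the same in 36 and raises it in 33: this step is one of the 31 with the lower barrier; in SMD acetonitrile lowers this step's barrier.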